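`c1ccccc1Oc1ccc([C@@H]2S[C@H](C)C(=O)[NH:1][c:3]3[n:5]([n:4]c(C)c32)-[c:9]2[cH:6]ccc[c:7]2[F:2])cc1`

A pyrazole ring forms the core of this molecule. Along one edge it is fused to a lactam ring that also holds a sulfur atom, and its ring nitrogen N5 carries a fluorophenyl ring through a single bond. `c1ccccc1Oc1ccc([C@@H]2S[C@H](C)C(=O)[NH:1][c:3]3[n:5]([n:4]c(C)c32)-[c:9]2[cH:6]ccc[c:7]2[F:2])cc1` Starting from C3, the lactam ring runs through the amide nitrogen, which bears H1, then the carbonyl carbon, a carbon with a methyl group, the sulfur atom, and a carbon with a phenyl ring that holds a phenoxy group at its para position. This last carbon is attached to the fused pyrazole carbon. A further methyl group sits on the pyrazole carbon beside N4.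

Behind energies and geometries stands a neural network potential named OrbMol v2. The moving part is N5-C9, the bond between the pyrazole ring and the fluorophenyl ring. The motion is a turn about the bond between two aromatic rings, by way of the flat form. Next to the axis, N4 is bare, C3 belongs to a fused ring, C6 bears a hydrogen and C7 bears a fluorine. The amide hydrogen H1 hangs from the nitrogen attached to C3, and H6 sits on C6.

The drawing leaves several matters open. Which atoms meet as the rings pass through the flat form? How far do the rings turn from their resting positions? Which contacts tighten at the top? Does the axis bond stretch, and does the angle at C9 open? How tall is the barrier, and where does the final form lie against the start?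

In the flat form C3 lines up with C6, and N4 with C7. The twist of one ring against the other reads 3° at the top of the barrier, against about 55° in the starting form and about 70° in the final form. The dihedral angle C3-N5-C9-C7 measures 177° at the top of the barrier. Where C3 passes C6, H1···H6 closes to 2.17 Å at the top of the barrier. Where N4 passes C7, N4···F2 closes to 2.58 Å at the top of the barrier. In the starting form N5-C9 is 1.41 Å, at the top of the barrier 1.42 Å, in the final form 1.42 Å. The potential approximates ωB97M-V/def2-TZVPD. The angle N5-C9-C6 keeps the value 121° from start to end.

Counting starts at the starting minimum, in gas-phase electronic energy, unless said otherwise. The turn takes a climb of 8.0 kcal/mol in electronic energy to the saddle point, and the same passage carries a barrier of 8.4 kcal/mol in free energy at 298 K, low modes treated after Grimme. One initial conformer lies behind the barrier. The end lies 1.7 kcal/mol above the start in electronic energy. In free energy at 298 K the end lies at 0.5 kcal/mol against the start. The profile also contains 6.3 kcal/mol in electronic energy for the reverse step. All these values belong to the passage described above. The passage with C3 facing C7 was not computed.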